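What barrier and what transition state does the step `CC(=O)OC[C:5]1=[CH:7][C@@H:8]([B:2]2OCCO2)[CH:9]=[CH:6]1>>CC(=O)OC[C:5]1=[CH:6][C@H:9]([B:2]2OCCO2)[CH:8]=[CH:7]1` have?

The forecaster thought that boron would travel from one ring carbon to its neighbour in an orbital-symmetry allowed shift. It reasoned that the formally empty p orbital on boron should make that shift easy. It expected the two oxygen atoms on boron to donate into that orbital and to raise the barrier. The forecaster reasoned that C8 and C9 would be equivalent positions, with the same compound on both sides. It argued that such a shift should pass through a symmetric transition state. It expected a central transition state in which boron would bridge C8 and C9 equally. It expected both boron-carbon distances to stretch alike beyond a normal single bond. It guessed one length for both bonds and a barrier slowed by the oxygen donation.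

Now the structures as drawn. The reactant holds a five-membered carbon ring with two double bonds. C8 is the saturated ring carbon and bears the boryl group, and its ring neighbours are C7 and C9. The acetoxymethyl group stands on C5, the ring carbon bonded to C6 and C7. Boron also belongs to a second ring, made up of two oxygen atoms and two carbon atoms. B2-C8 breaks and B2-C9 forms. In the drawing, C8-C7 and C6-C5 rise to double bonds, while C9-C6 and C5-C7 drop to single bonds.

The step drawn here, read from left to right, is a [1,5]-sigmatropic shift of a boryl group around a cyclopentadiene ring. The two sides of this step are mirror images of one molecule, which a drawing without stereo marks does not show: the step is degenerate.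

Following the calculation along this step, the path has a single stage. The bond to be broken enters with B2-C8 measuring 1.59 Å at the reactant end of the path. The saddle point shows B2-C8 measuring 1.78 Å at the transition state. The forecast of 1.90 Å for B2-C8 came out 0.12 Å too long, which counts as a hit. For the bond being formed, the same structure has B2-C9 measuring 1.75 Å. The forecast of 1.90 Å for B2-C9 came out 0.15 Å too long, which counts as a hit. The path ends with B2-C9 measuring 1.59 Å at the product end of the path.

Turning to bond orders and charges, the charges are IAO charges and the bond orders are of Wiberg's kind, in the IAO basis, at B3LYP-D3(BJ)/def2-SVP. The two bonds to boron carry a bond order of 0.53 for B2-C9 at the transition state and a bond order of 0.50 for B2-C8. Around the carbon ring there are a bond order of 1.32 for C8-C7 and a bond order of 1.43 for C6-C5. Two other ring bonds have a bond order of 1.29 for C9-C6 and a bond order of 1.41 for C5-C7. The charges start with 0.51 e on B2 at the reactant end of the path, -0.26 e on C8 and -0.15 e on C9. Then come 0.50 e on B2 at the transition state, -0.20 e on C8 and -0.21 e on C9.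

How far has the step come at its saddle point? B2-C9 has covered 57% of the way to its product bond order, and B2-C8 has covered 46% of the way to its product bond order. On average the two forming and breaking bonds stand at 52% of their change in bond order, and the calculation adds a synchronicity of 0.90 at the transition state. The blind forecast that the transition state would be central holds: the transition state is central.

What remains is the height of the climb. Energies are given in free energy (harmonic, 1 atm) at PBE0-D3(BJ)/def2-TZVP//B3LYP-D3(BJ)/def2-SVP in the gas phase and a barrier is counted from the minimum at the reactant end of the path, unless something else is named. The barrier, counted from the reactant at its lowest located minimum, moves by 0.4 kcal/mol on the way from the gas phase into the SMD (solvation model based on density) continuum model of acetonitrile, at B3LYP-D3(BJ)/def2-SVP, in electronic energy: the two values count as about the same. The barrier, counted from the reactant at its lowest located minimum, moves by 0.3 kcal/mol on the way from the gas phase into the SMD (solvation model based on density) continuum model of toluene, at B3LYP-D3(BJ)/def2-SVP, in electronic energy: the two values count as about the same. On the geometries optimised at B3LYP-D3(BJ)/def2-SVP, the saddle point's and those of the minima on both sides, the barrier in free energy (harmonic, 1 atm) above the minimum at the reactant end of the path in the gas phase comes to 12.3 kcal/mol at B3LYP-D3(BJ)/def2-SVP, 9.2 kcal/mol at PBE0-D3(BJ)/def2-SVP, 12.5 kcal/mol at ωB97M-V/def2-TZVP, 13.0 kcal/mol at ωB97X-D/def2-TZVP and 10.5 kcal/mol at PBE0-D3(BJ)/def2-TZVP. The blind forecast of 14.0 kcal/mol for the barrier in free energy (harmonic, 1 atm) above the minimum at the reactant end of the path at PBE0-D3(BJ)/def2-TZVP//B3LYP-D3(BJ)/def2-SVP in the gas phase came out 3.5 kcal/mol too high.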